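`CC(C)=[C:4]1[O:9][C:3](=O)[C@H:8]1C(=O)C(F)(F)F`

Four bonds to keep your eye on, by their atom labels: C8-C3, O9-C4, C8-C4 and C3-O9, in this reaction: `CC(C)=[C:4]1[O:9][C:3](=O)[C@H:8]1C(=O)C(F)(F)F>>CC(C)=[C:4]=[CH:8]C(=O)C(F)(F)F.O=[C:3]=[O:9]`. The step drawn here, read from left to right, is a loss of carbon dioxide from a 4-alkylidene beta-lactone to an allene.

Read the left side with me. What is the ring? Walk round it: C4 is joined to O9, O9 to C3, C3 to C8, and C8 back to C4, so you have a four-membered ring of three carbons and one oxygen. C3 carries a carbonyl oxygen as well as O9, which makes it the carbonyl carbon of the lactone. C4 has a double bond pointing out of the ring in the drawing, to a carbon that carries two methyl groups. C8 is the stereocentre: it bears one hydrogen and a trifluoroacetyl group, a ketone carbonyl with a trifluoromethyl group on it.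

What has to happen to reach the right side? Two bonds break: C8-C3 and O9-C4. Look at where they stand in the ring: they are opposite edges and share no atom. No bond forms between atoms that were apart on the left. The other two ring bonds stay, and each changes its order: C8-C4 rises to a double bond, and C3-O9 rises to a double bond.

Where do the atoms end up? C3 leaves with O9 and with its carbonyl oxygen, and that trio is the small product, `O=C=O`. C4 now stands in the middle of the allene, double-bonded to C8 on one side and to the carbon with the two methyl groups on the other. C8 keeps its hydrogen and its trifluoroacetyl group and becomes one end of the allene, and the whole organic product is `CC(C)=C=CC(=O)C(F)(F)F`. Count the atoms as a check: every atom of the left side reappears on the right, in one of the two molecules, and none comes from outside. The two methyl groups and the trifluoroacetyl group come through with their own bonds as drawn on the left.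

At B3LYP-D3(BJ)/def2-SVP in the gas phase: electronic energies, counted from the minimum at the reactant end of the path; a bond's progress is the share made of its change in Wiberg bond order between the path's two ends. This step's barrier is 37.5 kcal/mol and its reaction energy -11.1 kcal/mol. The saddle point has C8-C3 at 2.00 Å (bond order 0.36) and O9-C4 at 1.93 Å (bond order 0.33). There the two breaking bonds have come 62% of their way on the mean; in its class, 39 steps computed alike, the median is 61% and eight of ten lie between 60% and 63%: this step lies at the upper edge of that span, within a point of its end. These steps split at their median reaction energy, -3.5 kcal/mol: the more downhill half has its saddle points at a median of 62%, the other half at 61%: within a point of each other: in this class the two halves do not part; this step is of the more downhill half. Beside two other classes computed alike, from the most downhill on, each with its median reaction energy and the median of how far the bonds have come at its saddle points: 127 steps of the kind a 1,2-shift of hydrogen in a singlet carbene: -55.2 kcal/mol, 48%; 185 steps of the kind a 4 pi electrocyclic ring closure of a pentadienyl cation: -20.9 kcal/mol, 29%; this step's own class, 39 steps: -3.5 kcal/mol, 61%. Over the steps of this step's class the bond in C8-C3's place is the further along at the saddle point in 0 of every 100, the one in O9-C4's place in 97; in 3 the two are level or no call can be made; for this step no call can be made. In this step's class the bonds have come within 2 points of the class's median in eight of ten or more of the steps: so much to allow for on a next step of the class.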